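What can be seen from structures alone, and what cannot? The forecaster reasoned from the drawn structures and the changing bonds, and it reasoned with no computed energy and no computed length. Those structures are these: `c1cc(COc2[cH:8][cH:9][cH:5][c:2]([O:7][C:10](C)(C)[CH:3]=[CH2:4])c2C=O)ccc1C(=O)O>>c1cc(COC2[CH:8]=[CH:9][C@H:5]([CH2:4][CH:3]=[C:10](C)C)[C:2](C=2C=O)=[O:7])ccc1C(O)=O`. In kind, the step is a Claisen shift of an allyl aryl ether.

What exactly is on the page? In the reactant, O7 joins the ring carbon C2 to C10, and C10 carries two methyl groups and the vinyl unit of C3 and C4. C2 has two ring neighbours: the carbon with the formyl group, and C5, which bears a hydrogen. In the product, C4-C5 is a new bond and C10-O7 is lost. O7-C2 rises to a double bond, C3-C10 becomes a double bond, and C4-C3 drops to a single bond.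

What has to be known is how high the barrier stands. The forecaster reasoned that the two methyl groups mattered most. It argued that a tertiary allylic C10 could carry positive charge well, which would weaken the bond to oxygen. The forecaster pictured a dissociative transition state with an aryloxy fragment paired with a dimethylallyl fragment. Bond breaking should run ahead of a simple allyl ether, and the barrier should fall below that of the unsubstituted parent. The formyl group should make the aryloxy oxygen a better leaving group, and that should lower the barrier slightly. C10-O7 was expected to be stretched well beyond a normal single bond. C4-C5 should also be long, and the forecaster expected it to be somewhat longer than the breaking bond.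

What kind of calculation can test all this? OrbMol v2 (a neural network potential) yielded geometries and energies. The scale is gas-phase electronic energy, from the minimum on the reactant side.

How high is the barrier? The calculation arrives at a barrier of 31.4 kcal/mol. The blind guess of 30.0 kcal/mol for the barrier ended up 1.4 kcal/mol too low. And what of the product? The step carries a reaction energy of 5.1 kcal/mol, from start to end of the path. The path was followed from one starting conformer.

Which distances answer the question of the breaking bond? The optimised structures have C10-O7 at 1.46 Å at the reactant end of the path and C10-O7 at 2.15 Å at the saddle. The guess of 2.35 Å for C10-O7 lay 0.20 Å too long.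

Lengths aside, what else describes these bonds? The Wiberg bond orders are those of GFN2-xTB. The calculation assigns a bond order of 0.24 for C10-O7 in the transition state, beside a bond order of 0.31 for C4-C5. What of the neighbouring bonds? Around C2 stand a bond order of 1.46 for O7-C2 and a bond order of 1.18 for C2-C5. Around C3 stand a bond order of 1.40 for C3-C10 and a bond order of 1.50 for C4-C3. Around C9 stand a bond order of 1.30 for C5-C9 and a bond order of 1.55 for C9-C8.

The remaining question is the forming bond, and the geometries supply C4-C5 at 1.57 Å at the end of the path and C4-C5 at 2.20 Å in the transition state. The guess of 2.45 Å for C4-C5 came out 0.25 Å too long. The potential stands in for ωB97M-V with def2-TZVPD. A fit to DFT on related steps lowered the energy of the saddle point by three tenths of a kcal/mol.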